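The trifluoromethyl member: `Cl[C:5]([CH:2]=[C:8]=[O:1])=[O:6].FC(F)(F)[C:4]#[CH:10]>>FC(F)(F)[c:4]1[o:6][c:5](Cl)[cH:2][c:8](=[O:1])[cH:10]1`. The chloro member: `Cl[C:5]([CH:2]=[C:8]=[O:1])=[O:6].Cl[C:4]#[CH:10]>>Cl[c:5]1[cH:2][c:8](=[O:1])[cH:10][c:4](Cl)[o:6]1`. Each of the two reactions drawn here, read from left to right, is a [4+2] cycloaddition of an alpha-oxoketene with an alkyne to a 4H-pyran-4-one.

One group differs: C4, an alkyne carbon, carries a trifluoromethyl group in the trifluoromethyl member and a chlorine atom in the chloro member. The partner with this group is a terminal alkyne, C4 triple-bonded to C10, and C10 carries a hydrogen. The other molecule is the same alpha-oxoketene in both: C5 is an acid chloride carbon with its chlorine and carbonyl oxygen O6, C5 is bonded to C2, and C2 is double-bonded to the ketene carbon C8, which carries O1. Two bonds form in each member: O6-C4 and C8-C10. As drawn, none breaks. The remaining changes are in bond order: O6-C5 drops to a single bond, C5-C2 rises to a double bond, C2-C8 drops to a single bond, and C4-C10 drops to a double bond. Note for later: the varied group stands directly on a reacting atom, with C4 gaining the new bond to O6. Each product is a six-membered ring with one oxygen in it. Going round: O6, C5, C2, C8, C10, C4. C8 keeps O1 as the ring carbonyl, C5 keeps its chlorine, and C4 keeps the varied group.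

The level and the medium stay the same throughout: B3LYP-D3(BJ)/def2-SVP, in the gas phase; two barriers that lie 1.0 kcal/mol or less apart count as too close to call; for either member a barrier is the height above the separated molecules; both kinds of energy are computed on one set of geometries, optimised at B3LYP-D3(BJ)/def2-SVP, with the harmonic frequencies from there; the zero-point-corrected energy is the electronic energy plus the zero-point energy of the harmonic vibrations. In electronic energy, the trifluoromethyl member has a barrier of 18.9 kcal/mol and the chloro member one of 16.2 kcal/mol, a gap of 2.7 kcal/mol with the chloro member as the lower. In the zero-point-corrected energy the barrier is 19.6 kcal/mol for the trifluoromethyl member and 16.8 kcal/mol for the chloro member; between the two lies a gap of 2.8 kcal/mol, the chloro member being the lower. From electronic energy to the zero-point-corrected energy the trifluoromethyl member's barrier moves by +0.7 kcal/mol and the chloro member's by +0.6 kcal/mol; with its sign, as the chloro member's barrier less the trifluoromethyl member's, the gap reads -2.7 kcal/mol and then -2.8 kcal/mol: a move of 0.1 kcal/mol. Over 299 counted pairs, made of 216 reactions of this class, the same change of the kind of energy moves a barrier by 1.0 kcal/mol in the median and a pair's gap by 0.1 kcal/mol, sizes without sign; eight of ten gaps move by 0.2 kcal/mol or less; 196 of the pairs have a gap that is called in electronic energy: in the zero-point-corrected energy the order is kept in 194 of these, turned round in none and too close to call in 2; the count takes in this pair too. Where a further pair of the class comes in, the gap in the zero-point-corrected energy is estimated as the gap in electronic energy, plus or minus 0.2 kcal/mol in eight cases of ten; against a gap's 0.1 kcal/mol, a barrier's own median move is 1.0 kcal/mol: twice as much or more; how true the harmonic treatment is lies outside these numbers. This pair's own move of the gap, 0.1 kcal/mol, lies within the 0.2 kcal/mol that covers eight cases of ten; the chloro member has the lower barrier in electronic energy and in the zero-point-corrected energy alike: the order holds.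

How often such an estimate holds was counted on some computed cases of the class; for further cases it may hold less often.

Outside that comparison, on the same geometries, the more reliable ωB97M-V/def2-TZVP gives electronic barriers of 26.4 kcal/mol for the trifluoromethyl member and 24.0 kcal/mol for the chloro member.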